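At the reactant end of the path stands `C[C:9](C[C:2](=O)[OH:4])=[C:1](O)O`, an open chain. C9 carries a methyl group, a double bond to C1 and a methylene group that links it to C2. C1 bears two hydroxyl groups. C2 is the carbon of a carboxylic acid group, and O4 is the oxygen of its hydroxyl group.

The product is `C[C:9]1([C:1](O)(O)[OH:4])C[C:2]1=O`. Reading one drawing against the other tells what has to happen. C2-C9 forms, and with the methylene carbon already bonded to both atoms, a ring of three carbons closes. C2-O4 breaks, so C2 keeps only its carbonyl oxygen. C1-O4 forms, which puts a third hydroxyl group on C1. C1-C9 drops to a single bond. The hydroxyl group therefore travels from C2 to C1, and the four atoms C1, C9, C2 and O4 make up the ring of reacting atoms at the transition state.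

Three questions are open. How high is the top of the path? Where in the course of the bond changes does it lie? Do the three bonds change as one, or in a sequence?

An energy needs its convention, and here the level is B3LYP-D3(BJ)/def2-SVP in the gas phase and the energies are given in electronic energy, unless something else is named; a barrier is counted from the minimum at the reactant end of the path. For what is said of the bonds, bond orders are Wiberg bond orders in the IAO basis and charges are IAO charges.

The place to look is the top of the path, at the hydroxyl group between its old carbon and its new one and at the closing ring bond. There, 47% into the stretch of the path in which the bonds change, the electronic energy at B3LYP-D3(BJ)/def2-SVP in the gas phase stands at 74.6 kcal/mol above the minimum at the reactant end of the path; C2-C9 is 1.61 Å long (bond order 0.70), C1-O4 is 1.92 Å long (0.38), C2-O4 is 1.69 Å long (0.54). The climb from the open chain to this point is a 74.6 kcal/mol barrier in electronic energy above the minimum at the reactant end of the path at B3LYP-D3(BJ)/def2-SVP in the gas phase. On the same geometry, the second method gives a 73.4 kcal/mol barrier in electronic energy above the minimum at the reactant end of the path at ωB97M-V/def2-TZVP//B3LYP-D3(BJ)/def2-SVP in the gas phase.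

Where does this top lie among the bond changes? The calculation finds that the transition state comes at 47% of the stretch of the path in which the bonds change, and judged by how far the bond changes have come, the transition state is central.

Now the sequence, beginning with the carbon-carbon bond and the carbon-oxygen bond that gives way at the same atom, C2. The calculation finds that along the path C2-C9 changes before C2-O4. The new bond from the hydroxyl oxygen to C1 can be set against the ring bond in the same way, and along the path C1-O4 lags behind C2-C9. Is there a pause anywhere between these changes? In the calculation, the path has a single stage.

What remains is the product end, where the thing to look at is how the hydroxyl group now stands to its two carbons and what the energy of the small ring is against the open chain. In the calculation, 98% into the stretch of the path in which the bonds change, the electronic energy at B3LYP-D3(BJ)/def2-SVP in the gas phase stands at 48.7 kcal/mol above the minimum at the reactant end of the path; C2-C9 is 1.49 Å long (bond order 0.91), C1-O4 is 1.45 Å long (0.88), C2-O4 is 2.25 Å long (0.07).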